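A: Start with the drawing: `C[S@@:7](=O)[O:1][CH2:2][C:5]#[C:8]CC#N>>C[S@@:7](=O)(=[O:1])[C:8](CC#N)=[C:5]=[CH2:2]`. S7 carries a methyl group and an oxo oxygen, and its third neighbour is O1. O1 sits on the methylene C2, and C2 is joined to C5, one end of the alkyne. The other alkyne carbon, C8, bears a methylene that carries the cyano group.

B: So what has to happen to these atoms?

A: The step drawn here, read from left to right, is a [2,3] rearrangement of a propargyl sulfinate to an allenyl sulfone.

B: Then name the bonds.

A: C8-S7 forms and C2-O1 breaks. In the drawn product, C5-C2 is a double bond, O1-S7 is a double bond, and C8-C5 is a double bond in place of the alkyne's triple bond. The chain of C8, C5 and C2 is an allene, and sulfur carries two oxo oxygens.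

B: Does sulfur reach C8 in the same moment that O1 leaves C2? And where between the two ends does the transition state stand?

A: There the reacting atoms S7, O1, C2, C5 and C8 form a ring of five atoms. The optimised structure has C8-S7 at 1.95 Å and C2-O1 at 1.56 Å at the transition state.

B: And at the ends of the path?

A: The breaking bond starts as C2-O1 measuring 1.42 Å at the reactant end of the path. The forming bond ends as C8-S7 measuring 1.83 Å at the product end of the path.

B: How far has each bond come in electronic terms?

A: Here, charges are IAO charges and bond orders are Wiberg bond orders in the IAO basis, at B3LYP-D3(BJ)/def2-SVP. C8-S7 has covered 83% of the way to its product bond order at the transition state, whereas C2-O1 has covered 20% of the way to its product bond order.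

B: Which bond has moved further, then?

A: At the transition state, C2-O1 is less advanced than C8-S7. On average the two forming and breaking bonds stand at 51% of their change in bond order at the transition state, and the transition state is central.

B: Does charge leave sulfur as it bonds to C8?

A: Sulfur shows S7 with a charge of 1.24 e at the reactant end of the path and S7 with a charge of 1.64 e at the transition state. Its new partner shows C8 with a charge of -0.04 e at the reactant end of the path and C8 with a charge of -0.20 e at the transition state.

B: How high is the climb to that structure?

A: The setting, unless another is named: electronic energy, PBE0-D3(BJ)/def2-SVP//B3LYP-D3(BJ)/def2-SVP, the gas phase, with a barrier measured from the minimum at the reactant end of the path. The calculation gives a barrier that comes to 25.1 kcal/mol above the minimum at the reactant end of the path, in electronic energy at PBE0-D3(BJ)/def2-SVP//B3LYP-D3(BJ)/def2-SVP in the gas phase.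

B: And where does the step end?

A: For the allenyl sulfone it finds a -6.3 kcal/mol reaction energy between the minima at the two ends of the path, in electronic energy at PBE0-D3(BJ)/def2-SVP//B3LYP-D3(BJ)/def2-SVP in the gas phase. A basis as small as def2-SVP describes oxidised sulfur poorly. PBE0-D3(BJ)/def2-SVP puts this step's reaction energy too high: on the same geometries ωB97M-V/def2-TZVP gives -14.8 kcal/mol.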